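`C[N-:6][N+:8]#[C:4]C(F)(F)F.C[C:9]#[C:1]C=O`

Find the bonds C4-C9 and N6-C1 in this reaction, `C[N-:6][N+:8]#[C:4]C(F)(F)F.C[C:9]#[C:1]C=O>>C[n:6]1[n:8][c:4](C(F)(F)F)[c:9](C)[c:1]1C=O`: on which side do they stand? The step drawn here, read from left to right, is a 1,3-dipolar cycloaddition of a nitrile imine to an alkyne. You find both on the right side alone, and they are the two bonds that form. Now take the molecules in turn. What does the nitrile imine bring? Its reacting chain runs N6, N8, C4. N6 bears a methyl group and the formal negative charge. N8 bears the formal positive charge and is joined to C4 by a triple bond. C4 bears the trifluoromethyl group. And the other molecule? It is an alkyne, with the triple bond between C9 and C1. C9 bears a methyl group, and C1 bears the aldehyde group. Which atom goes to which? C4 bonds to C9, the carbon with the methyl group, and N6 bonds to C1, the carbon with the aldehyde group. You can see that each end of the chain finds one end of the alkyne. Two triple bonds are drawn on the left, C4-N8 and C9-C1, and on the right each of them is a bond inside a ring. Does any atom leave? None does: every atom of the two molecules is found in the product. What is new there? A ring of five atoms, closed by C4-C9 and N6-C1. The formal charges of the left side are gone, N8 bears no substituent, and each group is drawn on the atom that brought it. The carbon-oxygen double bond of the aldehyde group is drawn alike on both sides.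

Gas phase, electronic energies, barriers from the complex of the two partners; the geometries come from B3LYP-D3(BJ)/def2-SVP. From the separated molecules this step's barrier at B3LYP-D3(BJ)/def2-SVP reads -1.5 kcal/mol: the minus sign means that the saddle point lies below them; they first bind to a complex 8.1 kcal/mol below them, and from that complex the barriers here are counted. The depth of the complex is no sharp number here: in a double-zeta basis close partners borrow each other's basis functions, and that lowers both the complex and the transition state by a few kcal/mol against the separated molecules. This step's barrier is 6.6 kcal/mol at B3LYP-D3(BJ)/def2-SVP and 8.4 kcal/mol at B3LYP-D3(BJ)/def2-TZVP: it moves by +1.8 kcal/mol. Of its class 153 steps are computed alike: for them that move has a median of +0.8 kcal/mol, and eight of ten lie between 0.0 kcal/mol and +1.3 kcal/mol: this step lies over the upper end of that span. For a next step of this class computed alike: add the class's median to the barrier at B3LYP-D3(BJ)/def2-SVP and allow for 0.8 kcal/mol: in eight of ten or more of these steps the sum lay that near the barrier at B3LYP-D3(BJ)/def2-TZVP. On this step itself 6.6 kcal/mol with the median added gives 7.4 kcal/mol, 1.0 kcal/mol from the 8.4 kcal/mol at B3LYP-D3(BJ)/def2-TZVP: outside that allowance; taken as it is, the barrier at B3LYP-D3(BJ)/def2-SVP misses that at B3LYP-D3(BJ)/def2-TZVP by 1.8 kcal/mol; this step is itself among the 153 steps counted.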